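At the reactant end of the path, before any bond has started to change, there is one molecule: a bicycle with nitrogen in two of its three bridges. As drawn, the whole step is `C[C@@H]1[C@@H](C(F)(F)F)[C@H:4]2[CH:2]=[N:9][C@:3]1(C)[N:7]=[N:5]2>>C[C@@H]1[C@@H](C(F)(F)F)[CH:4]=[CH:2][N:9]=[C:3]1C.[N:5]#[N:7]`. As drawn, from left to right, this step is a retro-Diels-Alder loss of dinitrogen from the bicyclic adduct of an azine and an alkene.

How is the reactant built? Two bridgehead carbons, C3 and C4, are joined by three bridges of two atoms each. One bridge is the pair N7 and N5, linked by a double bond, with N7 on C3 and N5 on C4. A second bridge is the pair N9 and C2, also linked by a double bond, with N9 on C3 and C2 on C4. The third bridge is a pair of saturated ring carbons without labels. Any two bridges, with the two bridgeheads, make a six-membered ring.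

What sits on the reacting atoms? C3 carries a methyl group and has no hydrogen. C4 carries one hydrogen. C2 carries one hydrogen as well, while N5, N7 and N9 carry no group at all. The next neighbours count too: the saturated carbon on C3 bears a methyl group and a hydrogen, and the saturated carbon on C4 bears a trifluoromethyl group and a hydrogen.

Which bonds break? Two of them, both at the bridgeheads: C3-N7 breaks and N5-C4 breaks. That cuts the whole nitrogen bridge out of the bicycle. No new link between atoms is drawn anywhere in the step.

What becomes of the bonds that stay? Three of them gain in order as drawn, and one gives it up. N7-N5 rises from a double to a triple bond. C3-N9 rises to a double bond. C4-C2 rises to a double bond. C2-N9 drops to a single bond.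

What is left at the other end? The nitrogen pair leaves as dinitrogen, `N#N`. The remaining atoms form one six-membered ring, `C[C:3]1=[N:9][CH:2]=[CH:4][C@H](C(F)(F)F)[C@H]1C`, made of C3, N9, C2, C4 and the two saturated carbons. The chain C4, C2, N9, C3 has a double bond at each end. C3 keeps its methyl group, and the two saturated carbons keep theirs, the methyl group and the trifluoromethyl group.

Counted from the minimum at the reactant end of the path, the energies are electronic, at B3LYP-D3(BJ)/def2-SVP in the gas phase; how far a bond has come is measured by the share made of its change in Wiberg bond order from end to end of the path. 6.8 kcal/mol up to the saddle point, -33.1 kcal/mol from end to end of the path. The saddle point has C3-N7 at 1.80 Å (bond order 0.58) and N5-C4 at 1.85 Å (bond order 0.57). 38%: so far, on the mean, the two breaking bonds have come at the saddle point; over 376 steps of the class, computed alike, the median is 39%, and the middle eight tenths run from 36% to 42%: this step lies inside that span. Of these steps the half with a reaction energy of -35.3 kcal/mol or under has its saddle points at a median of 38%, the other half at 39%: within a point of each other: in this class the two halves do not part; this step is of the less downhill half. From class to class: of the 167 classes computed alike, the third whose median reaction energies are the most downhill (-107.9 kcal/mol to -35.0 kcal/mol) has its classes' saddle points at a median of 26%, the middle third 39%, the third at the uphill end (-7.8 kcal/mol to +38.4 kcal/mol) 51%; this step's class, at -35.3 kcal/mol, is of the first third; for related steps textbooks know this direction, the more downhill the earlier the saddle point, as the Hammond postulate. Eight of ten or more of the steps of this step's class keep within 3 points of its median; allow for as much on a next step of the class.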